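Two bonds have to be made in `O=[C:7]=[C:9](Cl)Cl.COC(=O)OC[C:3]#[CH:6]>>COC(=O)OC[C:3]1=[CH:6][C:9](Cl)(Cl)[C:7]1=O`: C9-C6 and C7-C3. Neither is present in the separate molecules. Bonds that exist already are drawn with a new order as well. C9-C7, double in `O=C=C(Cl)Cl`, drops to a single bond. C3-C6, triple in `C#CCOC(=O)OC`, is drawn double in `COC(=O)OCC1=CC(Cl)(Cl)C1=O`.

What does the product look like? The atoms C3, C6, C9 and C7 stand in a four-membered ring. C9 carries both chlorines, C7 carries the oxygen of the ring ketone, C6 keeps its hydrogen, and C3 carries the side chain, a methylene group joined to the methyl carbonate. C7 and C9 come from one molecule, C3 and C6 from the other, so each new bond joins the two molecules.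

The step drawn here, read from left to right, is a [2+2] cycloaddition of a ketene with an alkyne to a cyclobutenone.

Where does the geometry of this step come from? The saddle point and the minima on both sides were optimised at B3LYP-D3(BJ)/def2-SVP, and every other level is a single point on those geometries. Two questions are open. What does a change of level do to the barrier, and how high is the barrier at each level? What follows is electronic energy at B3LYP-D3(BJ)/def2-SVP in the gas phase, with each barrier counted from the separated molecules, wherever nothing else is named.

What does a change of functional alone do, with the basis set kept? With B3LYP-D3(BJ)/def2-SVP as the reference, B3LYP/def2-SVP//B3LYP-D3(BJ)/def2-SVP gives a barrier, counted from the separated molecules, that is 6.7 kcal/mol higher, in electronic energy in the gas phase.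

And a change of basis set alone, with the functional kept? With B3LYP-D3(BJ)/def2-SVP as the reference, B3LYP-D3(BJ)/6-31G(d)//B3LYP-D3(BJ)/def2-SVP gives a barrier, counted from the separated molecules, that is 1.8 kcal/mol lower, in electronic energy in the gas phase.

How high, then, is the barrier itself in each case? Start from the reference: the calculation gives a 12.9 kcal/mol barrier above the separated molecules, in electronic energy at B3LYP-D3(BJ)/def2-SVP in the gas phase. Next comes a 19.6 kcal/mol barrier above the separated molecules, in electronic energy at B3LYP/def2-SVP//B3LYP-D3(BJ)/def2-SVP in the gas phase. The third number is an 11.1 kcal/mol barrier above the separated molecules, in electronic energy at B3LYP-D3(BJ)/6-31G(d)//B3LYP-D3(BJ)/def2-SVP in the gas phase.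

There remains the energy of the whole step, from the two separate molecules to the four-membered ring. The reference calculation yields a reaction energy that comes to -58.6 kcal/mol between the separate, relaxed molecules of the two sides, in electronic energy at B3LYP-D3(BJ)/def2-SVP in the gas phase. Next comes a reaction energy that comes to -52.7 kcal/mol between the separate, relaxed molecules of the two sides, in electronic energy at B3LYP/def2-SVP//B3LYP-D3(BJ)/def2-SVP in the gas phase. The third of these is a reaction energy that comes to -61.4 kcal/mol between the separate, relaxed molecules of the two sides, in electronic energy at B3LYP-D3(BJ)/6-31G(d)//B3LYP-D3(BJ)/def2-SVP in the gas phase.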